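Let us start with what the drawings tell us. The diene `Br/[CH:6]=[CH:9]/[CH:5]=[CH2:4]` carries a bromine on C6, at one end of the four-carbon chain, and its other end, C4, is a plain methylene. The partner `C[C:3]1=[CH:1]CCC1=O` is a five-membered ring with a carbonyl group in it. Its ring double bond runs between C1 and C3. C3 bears a methyl group and sits directly next to the carbonyl carbon, while C1 carries one hydrogen and is joined to a ring methylene.

Now we connect the ends. In the product `C[C@:3]12C(=O)CC[C@H:1]1[CH2:4][CH:5]=[CH:9][C@H:6]2Br`, C4-C1 forms and C6-C3 forms, so two new carbon-carbon bonds appear in the same step. C4-C5 drops to a single bond, C9-C6 drops to a single bond, and C1-C3 drops to a single bond. C5-C9 rises to a double bond. The bromine-bearing carbon ends up bonded to the methyl-bearing carbon, which now has four carbon neighbours. At the saddle point the reacting atoms form a ring of six atoms, and the approach that was located is the endo one.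

How high is this saddle point, and how does the answer depend on the level that we ask? We need a convention before any energy goes on the board: what follows is electronic energy at B3LYP-D3(BJ)/def2-SVP in the gas phase wherever nothing else is named, with each barrier counted from the separated molecules. The saddle point and the minima on both sides were optimised at that level, and every other level is a single point on those structures.

We begin with the geometry's own level, where the calculation finds a barrier of 13.4 kcal/mol in electronic energy above the separated molecules at B3LYP-D3(BJ)/def2-SVP in the gas phase. On the product side we write down a reaction energy in electronic energy between the separate, relaxed molecules of the two sides at B3LYP-D3(BJ)/def2-SVP in the gas phase that comes to -38.4 kcal/mol.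

What does the same functional give once the dispersion term is taken away? The computed result is a barrier of 26.8 kcal/mol in electronic energy above the separated molecules at B3LYP/def2-SVP//B3LYP-D3(BJ)/def2-SVP in the gas phase. Beside it on the board, at B3LYP-D3(BJ)/def2-SVP, in electronic energy, the D3(BJ) dispersion term lowers the barrier, counted from the separated molecules, by 13.4 kcal/mol. For the whole reaction this level has a reaction energy in electronic energy between the separate, relaxed molecules of the two sides at B3LYP/def2-SVP//B3LYP-D3(BJ)/def2-SVP in the gas phase that comes to -25.1 kcal/mol.

Next in line is the second hybrid with the same dispersion term, for which we get a barrier of 11.7 kcal/mol in electronic energy above the separated molecules at PBE0-D3(BJ)/def2-SVP//B3LYP-D3(BJ)/def2-SVP in the gas phase. As for the shift, going from B3LYP-D3(BJ)/def2-SVP to PBE0-D3(BJ)/def2-SVP//B3LYP-D3(BJ)/def2-SVP, in electronic energy in the gas phase, lowers the barrier, counted from the separated molecules, by 1.7 kcal/mol. Its product side shows a reaction energy in electronic energy between the separate, relaxed molecules of the two sides at PBE0-D3(BJ)/def2-SVP//B3LYP-D3(BJ)/def2-SVP in the gas phase that comes to -47.0 kcal/mol.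

The remaining name on our list yields a barrier of 17.7 kcal/mol in electronic energy above the separated molecules at ωB97X-D/def2-SVP//B3LYP-D3(BJ)/def2-SVP in the gas phase. With it comes a reaction energy in electronic energy between the separate, relaxed molecules of the two sides at ωB97X-D/def2-SVP//B3LYP-D3(BJ)/def2-SVP in the gas phase that comes to -44.5 kcal/mol. Against the geometry's own level, going from B3LYP-D3(BJ)/def2-SVP to ωB97X-D/def2-SVP//B3LYP-D3(BJ)/def2-SVP, in electronic energy in the gas phase, raises the barrier, counted from the separated molecules, by 4.3 kcal/mol. Outside that comparison, ωB97M-V/def2-TZVP, which benchmarks usually find more accurate, gives this step a barrier of 21.1 kcal/mol and a reaction energy of -39.2 kcal/mol on the same geometries.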